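Two bonds have to be made in `C/[N:3]=[N+:6](\C)[N-:2]C(=O)C(F)(F)F.N#CC[CH:8]=[CH2:7]>>C[N:3]1[N:6](C)[N:2](C(=O)C(F)(F)F)[C@@H:8](CC#N)[CH2:7]1`: N3-C7 forms and N2-C8 forms, while N3-N6 and C7-C8 each drop to a single bond. The step drawn here, read from left to right, is a 1,3-dipolar cycloaddition of an azimine to an alkene.

The partner on the left, `C/[N:3]=[N+:6](\C)[N-:2]C(=O)C(F)(F)F`, is an open chain of three nitrogen atoms, N3, N6 and N2. N3 carries a methyl group and is doubly bonded to the central atom N6. N6 carries the second methyl group and the formal positive charge. N2, at the other end of the chain, carries the formal negative charge and the trifluoroacetyl group, bound through its carbonyl carbon. The link between N6 and N2 is drawn as a single bond on both sides of the reaction.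

The other partner, `[CH2:7]=[CH:8]CC#N`, is a terminal alkene whose double bond runs between C7 and C8. C7 is a methylene end with two hydrogens. C8 bears one hydrogen and the cyanomethyl group, in which a methylene carbon separates the cyano group from the double bond. The cyano group keeps its bonds as drawn. N3, with its methyl group, is the atom that joins the methylene end C7, and N2, with its acyl group, joins the substituted carbon C8.

The product, `C[N:3]1[CH2:7][C@H:8](CC#N)[N:2](C(=O)C(F)(F)F)[N:6]1C`, has a new saturated five-membered ring of three adjacent nitrogen atoms and two carbon atoms. Both formal charges are gone. C8 is now a stereocentre bearing N2, C7, a hydrogen and the cyanomethyl group.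

Both barriers are electronic energies in the gas phase, counted from the complex of the two partners, on geometries from B3LYP-D3(BJ)/def2-SVP. From the separated molecules this step's barrier at B3LYP-D3(BJ)/def2-SVP reads 1.3 kcal/mol; they first bind to a complex 13.9 kcal/mol below them, and from that complex the barriers here are counted. One caution: in a basis of this size each partner borrows the other's basis functions once the two are close, which lowers the complex and the transition state by a few kcal/mol against the separated molecules (basis-set superposition). 15.2 kcal/mol at B3LYP-D3(BJ)/def2-SVP, 20.0 kcal/mol at ωB97M-V/def2-TZVP: this step's barrier moves by +4.8 kcal/mol between the two. Among the 186 steps of its class computed alike the median move is +4.7 kcal/mol; between +2.8 kcal/mol and +6.3 kcal/mol lie eight of ten: this step lies inside that span. For a next step of this class computed alike: add the class's median to the barrier at B3LYP-D3(BJ)/def2-SVP and allow for 1.9 kcal/mol: in eight of ten or more of these steps the sum lay that near the barrier at ωB97M-V/def2-TZVP. This step's own sum, 19.9 kcal/mol, misses its barrier at ωB97M-V/def2-TZVP by 0.1 kcal/mol: within the allowance; taken as it is, the barrier at B3LYP-D3(BJ)/def2-SVP misses that at ωB97M-V/def2-TZVP by 4.8 kcal/mol; this step is one of the 186 steps counted.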